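Could you walk me through this step, starting from the structures?

Gladly, and we begin with the groups on the reacting atoms, which the drawing gives: `[CH:8]#[N+:1][S-:5].C[C:7](C)=[CH:9]c1ccc(Br)cc1>>C[C:7]1(C)[S:5][N:1]=[CH:8][C@H:9]1c1ccc(Br)cc1`.

As drawn, from left to right, this step is a 1,3-dipolar cycloaddition of a nitrile sulfide to an alkene.

Take the nitrile sulfide on the left, a chain of three atoms. Its carbon, C8, carries one hydrogen and is triply bonded to N1, the central atom, which bears a formal positive charge. The other end is S5, which bears a formal negative charge. In the alkene, C7 carries two methyl groups, and C9 carries one hydrogen and a phenyl ring with bromine in the para position.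

The product on the right contains a five-membered ring of one sulfur, one nitrogen and three carbons, and it has no formal charges. Two bonds form: C8-C9 joins the carbon end of the nitrile sulfide to the aryl-bearing alkene carbon, and S5-C7 joins the sulfur end to the carbon with the two methyl groups. No bond breaks outright. C9-C7 drops to a single bond, and C8-N1, triple on the left, is a double bond on the right. C9 is drawn with a defined configuration in the product.

The comparison is of electronic energies in the gas phase; reaction energies are differences between the separate, relaxed molecules of the two sides; one set of geometries, optimised at B3LYP-D3(BJ)/def2-SVP, serves both levels.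

For this step the calculation gives a reaction energy of -44.1 kcal/mol at B3LYP-D3(BJ)/def2-SVP and of -40.8 kcal/mol at B3LYP-D3(BJ)/def2-TZVP: a shift of +3.3 kcal/mol.

Within the class, over 792 counted steps, the shift has a median of +3.6 kcal/mol, eight of ten from +2.7 kcal/mol to +4.7 kcal/mol; this step, one of those counted, lies inside that span.

For a further step in this class, its reaction energy at B3LYP-D3(BJ)/def2-SVP plus 3.6 kcal/mol stands for the one at B3LYP-D3(BJ)/def2-TZVP, allowing 1.1 kcal/mol, as far as that span reaches from the median; the margin is on the shift between the two levels alone, not on how accurate either level is.

This step by the rule: -44.1 kcal/mol plus 3.6 kcal/mol comes to -40.5 kcal/mol; the value computed at B3LYP-D3(BJ)/def2-TZVP is -40.8 kcal/mol, a gap of 0.3 kcal/mol, inside the margin. With the geometries unchanged, a better level, ωB97M-V/def2-TZVP, gives this step a reaction energy of -51.6 kcal/mol.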